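Take the step as drawn: `c12nc3c(cccc3)c(c1c1[c:1]c(ccc1n2C)N(C([C@@H]1CCCN1)=O)C[CH:4]=[CH2:9])C>>c12nc3n(C)c4c(c3c(C)c1cccc2)[c:1]1c(N(C[CH:4][CH2:9]1)C([C@@H]1CCCN1)=O)cc4`. What sits around the reacting atoms? C1 carries the unpaired electron in the reactant, and it is a ring carbon. One of its neighbours is the ring carbon that bears the amide nitrogen; the other is a ring-fusion carbon. That nitrogen carries the allyl group and a carbonyl group with a pyrrolidine ring on it. C4 is the inner alkene carbon, joined to the methylene on the nitrogen, and C9 is the terminal methylene of the alkene. The step is an attack of an aryl radical on an allyl group that makes a six-membered ring. Which bonds have to change? C9-C1 forms. C9-C4, drawn double, becomes single. No bond is drawn as breaking. In the product the unpaired electron stands on C4. What the drawing leaves open is plain enough: how long are these two bonds at the transition state, how large is the barrier, and where does the step finish?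

Take the geometry of the saddle point. The calculation places C9-C1 at 2.29 Å in the transition structure, with C9-C4 measuring 1.35 Å at the transition state. Are those numbers large or small? Only the neighbouring structures can say. For C9-C4 the comparison is C9-C4 at 1.32 Å in the path's first minimum, against C9-C4 at 1.50 Å in the path's last minimum. The new bond, for its part, has C9-C1 at 1.51 Å at the product end of the path.

For what remains, barriers count from the minimum at the start of the path, in gas-phase free energy (1 atm, 298 K, low modes after Grimme). Energies and structures were obtained with OrbMol v2, which is a neural network potential. How high, then? The step faces a barrier that comes to 7.7 kcal/mol. And where does it finish? Its balance stands at a reaction energy of -29.3 kcal/mol between the path's two minima. One starting conformer stands behind the barrier. The potential approximates ωB97M-V with def2-TZVPD.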